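`C[CH:3]=[O:5].C/[N:6]=[CH:2]/C`

N6-C3, C2-O5, C3-O5 and C2-N6: which of these bonds have to be made, and which broken, in `C[CH:3]=[O:5].C/[N:6]=[CH:2]/C>>C[N:6]1[C@H:3](C)[O:5][C@H:2]1C`?

A class here gathers steps in which the same bonds change; in this step a carbon-nitrogen bond forms, a carbon-oxygen bond forms, a carbon-nitrogen double bond becomes a single bond and a carbon-oxygen double bond becomes a single bond; its fellow members are steps that start from two molecules, from a public data set, recomputed here. For the class it counts which bonds change and which of them share an atom, nothing else in the molecules; no member has more than 9 non-hydrogen atoms.

What are the two molecules? The first is acetaldehyde, the aldehyde `C[CH:3]=[O:5]`, with three non-hydrogen atoms. Its carbonyl carbon C3 carries a methyl group and a hydrogen, and its oxygen O5 is bonded to C3 alone. The second is the imine `C/[CH:2]=[N:6]/C`, with four non-hydrogen atoms. Its carbon C2 carries a methyl group and a hydrogen, and its nitrogen N6 carries a methyl group. Neither molecule has a formal charge as drawn.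

Which atom of one molecule goes to which atom of the other? The imine nitrogen meets the aldehyde carbon: N6-C3 forms. The aldehyde oxygen meets the imine carbon: C2-O5 forms.

What becomes of the two double bonds? C3-O5 drops to a single bond, and C2-N6 drops to a single bond. Neither of them breaks, and the answer to the opening question is two bonds made and none broken.

What is new in the product `C[C@@H:2]1[O:5][C@@H:3](C)[N:6]1C`? It has a ring of four atoms, in which nitrogen and oxygen each link the two carbons. C2 and C3 now each bear a methyl group, a hydrogen, a nitrogen and an oxygen, and the drawing specifies the configuration at both of these stereocentres. N6 now bears three single bonds.

Measured from the separated molecules, the two barriers share one level, B3LYP-D3(BJ)/def2-SVP, which also gave geometries and harmonic frequencies; each gas counts as ideal, 1 atm, 298.15 K; in this class two molecules meet at the saddle point. Zero-point energy, thermal enthalpy and entropy all change on the way up; the first two changes, and minus the temperature times the third, make the electronic barrier a free energy of activation. A correction of +15.0 kcal/mol leads from this step's barrier of 40.9 kcal/mol in electronic energy to 55.9 kcal/mol in free energy. By itself the entropy term is +13.6 kcal/mol: two molecules that moved freely are one unit at the saddle point, and that motion is now vibration. The class is counted over 46 steps: their median correction is +14.1 kcal/mol, and four in five of them fall between +12.8 kcal/mol and +15.1 kcal/mol; the step told here lies inside that range. To estimate a further step of this class, add 14.1 kcal/mol to its electronic barrier and expect to be within 1.3 kcal/mol, as for at least four in five counted steps. Here: 40.9 kcal/mol plus 14.1 kcal/mol makes 55.0 kcal/mol, against 55.9 kcal/mol computed: 0.9 kcal/mol apart, inside the margin.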